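The forecaster's first thought on seeing `C[NH:7][NH:9][NH2:3]` and `N[N:8]=[O:4]` was that a ring of reacting atoms would close between them. What can be read from the drawings alone? The products are `C[NH:7][N:8](N)[OH:4]` and `[H]/[N:3]=[N:9]\[H]`. N7-N8 forms and H3-O4 forms. N9-N7 breaks and N3-H3 breaks. The reacting atoms form a ring of six atoms at the transition state.

What did the forecaster make of this? The forecaster pictured the terminal nitrogen as the giver of the hydrogen to the nitroso oxygen. It reasoned that the methyl group should make N7 the better nucleophile toward the nitroso nitrogen. The forecaster argued that both nitrogens carry lone pairs that would repel each other on approach, and it expected the new nitrogen-nitrogen bond to be long at the saddle point for that reason. The forecaster thought that so wide a reorganisation of bonds should cost clearly more than a simple proton transfer would. The hydrogen was expected to sit roughly between its two partners. The forecaster judged that partly made and partly broken bonds would balance, and it expected a central transition state.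

What has to be known before any number can be trusted is where the numbers come from.

The RGD1 data set reports no path followed from this saddle point at a DFT level; it assigned the saddle point to this reaction with a trained classifier. The saddle point and the energies are the set's: electronic energies at B3LYP-D3/TZVP in the gas phase, each side as the set optimised it, each molecule on its own. Ours, at B3LYP-D3(BJ)/def2-SVP on the set's geometries, are the bond orders (Wiberg, IAO basis) and the IAO charges.

How close have the two nitrogens come? The optimised saddle point has N7-N8 at 1.85 Å at the transition state. On this distance, the forecast of 1.95 Å for N7-N8 is 0.10 Å longer than the calculated value and counts as a hit. And where is the hydrogen? The same structure shows N3-H3 at 1.25 Å and H3-O4 at 1.25 Å. The forecast of 1.25 Å for N3-H3 is exactly the calculated value and counts as a hit. The remaining breaking bond completes the geometry of the ring, with N9-N7 at 1.98 Å.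

Lengths alone say nothing of how much bonding is present, so the bond orders are the next thing to ask for. Among the forming bonds, the bond order of H3-O4 at the transition state, 0.41, is smaller than that of N7-N8, 0.59. Among the breaking ones, the bond order of N9-N7 at the transition state, 0.46, and that of N3-H3, 0.48, are about the same. The two bonds that only change their order are found as N9-N3 with a bond order of 1.53 at the transition state and N8-O4 with a bond order of 1.20.

How far has each bond come, counted as a share of its whole change? For the heavy-atom pair, N7-N8 has made 63% of its change in bond order, and N9-N7 has made 54% of its change in bond order. For the hydrogen, N3-H3 has made 47% of its change in bond order, and H3-O4 has made 48% of its change in bond order. At the transition state, N7-N8 is further along than N3-H3. The spread among the four is expressed by a synchronicity of 0.93 at the transition state. On average the four forming and breaking bonds stand at 53% of their change in bond order at the transition state. As to the place of the saddle point between the two sides, the blind forecast that the transition state would be central holds: the transition state is central.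

What do the two sides differ by in energy? The calculation gives a reaction energy of 22.3 kcal/mol. The way back meets a 32.7 kcal/mol reverse barrier above the separate products. How high, finally, is the climb in the forward direction? It comes out as a 54.9 kcal/mol barrier above the separate reactants. Here the blind forecast of 33.0 kcal/mol for the barrier lies 21.9 kcal/mol under the calculated value. A second calculation, at the more reliable ωB97M-V/def2-TZVP//B3LYP-D3(BJ)/def2-SVP and with each molecule at its lowest located minimum, gives this step a forward barrier of 64.5 kcal/mol.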